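In the reaction as drawn, `C[C:8]1=[C:10](c2cccc([N+](=O)[O-])c2)[CH2:6][CH:2]=[CH:5][CH2:3]1>>C[c:8]1[c:10](-c2cccc([N+](=O)[O-])c2)[cH:6][cH:2][cH:5][cH:3]1.[H][H]`, a methyl group sits on C8 and a meta-nitrophenyl group sits on C10, and these two alkene carbons stand directly beside the reacting methylene carbons: C8 is bonded to C3, and C10 is bonded to C6. As drawn, from left to right, this step is a loss of dihydrogen from a cyclohexa-1,4-diene to an arene. The ring of the reactant has six carbons and two double bonds, C10-C8 and C5-C2, which are separated on one side by the methylene carbon C6 and on the other by the methylene carbon C3. C6 and C3 stand opposite each other in the ring, with C10 and C8 on one path between them and C2 and C5 on the other. Each methylene carbon carries two hydrogens, and one of each pair is lost: H6 on C6 and H3 on C3. C2 and C5 each carry one hydrogen and no other group. The nitro group stands on the aryl ring, meta to the bond that joins this ring to C10. Two bonds break in this step, H6-C6 and C3-H3, and one bond forms, H6-H3, which gives the dihydrogen molecule. Within the ring, C6-C10, C6-C2, C8-C3 and C3-C5 each gain double-bond character, while C10-C8 and C5-C2, drawn as double bonds in the reactant, become bonds of the arene ring. New in the product is that arene ring, a biaryl with the methyl group on C8 beside the aryl group on C10, in which C6 and C3 each bear one hydrogen. On geometries from B3LYP-D3(BJ)/def2-SVP throughout: electronic energies in the gas phase, with barriers from the reactant at its lowest located minimum. The barrier of this step: 49.8 kcal/mol at M06-2X/def2-TZVP; 49.3 kcal/mol at ωB97M-V/def2-TZVP; the move, -0.5 kcal/mol. Over 73 steps of the class, computed alike, that change has a median of -0.7 kcal/mol; its middle eight tenths run from -0.9 kcal/mol to -0.4 kcal/mol: this step lies inside that span. For a next step of this class computed alike: add the class's median to the barrier at M06-2X/def2-TZVP and allow for 0.3 kcal/mol: so near the sum came to the barrier at ωB97M-V/def2-TZVP in eight of ten or more of these steps. For this step the sum is 49.1 kcal/mol and the barrier at ωB97M-V/def2-TZVP 49.3 kcal/mol: 0.2 kcal/mol apart, within the allowance.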